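`Cl[C:3]#[N+:6][N-:1]c1ccccc1.COC[C:9]#[CH:7]`

So, two molecules on the board, and we begin with what sits on the atoms that will react. In one partner C3 carries a chlorine and is joined by a triple bond to N6, which has the formal positive charge. N6 is bonded to N1, which has the formal negative charge and carries a phenyl ring. In the other partner the triple bond runs between C7 and C9: C7 is the terminal carbon with its one hydrogen, and C9 carries the methoxymethyl group. Each partner brings two reacting atoms: C3 and N1 on one side, C7 and C9 on the other. Let us write the whole change down: `Cl[C:3]#[N+:6][N-:1]c1ccccc1.COC[C:9]#[CH:7]>>COC[c:9]1[n:1](-c2ccccc2)[n:6][c:3](Cl)[cH:7]1`. As drawn, from left to right, this step is a 1,3-dipolar cycloaddition of a nitrile imine to an alkyne.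

Reading across the arrow, two bonds form, C3-C7 and N1-C9. The drawing shows C3-N6 and C7-C9 as triple bonds on the left and as ring bonds on the right. The drawn product has a five-membered ring of three carbons and two nitrogens, and the chlorine, the phenyl ring and the methoxymethyl group all stay on the atoms that held them on the left. Let us fix our conventions for what comes next. What follows is electronic energy at B3LYP-D3(BJ)/def2-SVP in the gas phase, with each barrier counted from the complex of the two partners, wherever nothing else is named. The bond orders are of Wiberg's kind, in the IAO basis and the charges are IAO charges.

Now we follow C3-C7 and N1-C9 along the path, starting from the reactant end. Where does the transition state lie? The transition state lies at 16% of the stretch of the path in which the bonds change. We look at C3-C7 and N1-C9 at that place. The point at 16% of the stretch of the path in which the bonds change has an electronic energy at B3LYP-D3(BJ)/def2-SVP in the gas phase of 5.3 kcal/mol above the complex of the two partners, with 2.34 Å for C3-C7 (bond order 0.19), 2.62 Å for N1-C9 (0.12). The climb to this saddle point comes out as a 5.3 kcal/mol barrier in electronic energy above the complex of the two partners at B3LYP-D3(BJ)/def2-SVP in the gas phase. Beside it we set an 8.2 kcal/mol barrier in electronic energy above the complex of the two partners at ωB97M-V/def2-TZVP//B3LYP-D3(BJ)/def2-SVP in the gas phase.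

How far have the two forming bonds come at the transition state? The two forming bonds have made 12% of their change in bond order at the transition state, on average: by that measure (under 40% early, over 60% late) it is early; where it lies on the way, in per cent of the stretch, is another measure.

Do C3-C7 and N1-C9 change together or one after the other? Along the path C3-C7 changes before N1-C9. Along the same stretch, C3-C7 reaches half of its change at 39% of the stretch of the path in which the bonds change, and N1-C9 reaches half of its change at 58% of that stretch. Along the path the bonds change in one stage.

We turn again to C3-C7 and N1-C9, now at another point of the stretch. The point at 76% of the stretch of the path in which the bonds change has an electronic energy at B3LYP-D3(BJ)/def2-SVP in the gas phase of 54.1 kcal/mol below the complex of the two partners, with 1.49 Å for C3-C7 (bond order 1.12), 1.78 Å for N1-C9 (0.89). The path goes on beyond the point at 76% of that stretch: the energy there is still 52.0 kcal/mol above the minimum at the product end of the path. The calculation gives a reaction energy of -106.1 kcal/mol in electronic energy between the minima at the two ends of the path at B3LYP-D3(BJ)/def2-SVP in the gas phase.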